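`C[C:4]1=[C:3](c2cccc(C#N)c2)[C@@H:9]2CC[C@H:7]1[C:5]2=[O:8]`

The question is how high the barrier is for losing the carbonyl bridge from this bicyclic ketone, and what each quoted value of that barrier stands for. The carbonyl carbon C5, double-bonded to O8, bridges the two bridgehead carbons C7 and C9. C7 is joined to C4, which carries a methyl group. C9 is joined to C3, which carries a meta-cyanophenyl ring. C3 and C4 are doubly bonded, and a two-carbon chain links C7 to C9 on the other side.

The step as drawn is `C[C:4]1=[C:3](c2cccc(C#N)c2)[C@@H:9]2CC[C@H:7]1[C:5]2=[O:8]>>C[C:4]1=[CH:7]CC[CH:9]=[C:3]1c1cccc(C#N)c1.[C-:5]#[O+:8]`. As drawn, from left to right, this step is a cheletropic loss of carbon monoxide from a cyclic ketone to a diene. Reading the two sides, C9-C5 breaks and C7-C5 breaks, C9-C3 rises to a double bond, C4-C7 rises to a double bond, C5-O8 rises to a triple bond, and C3-C4 drops to a single bond.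

The forecaster reasoned that the bridged framework and the stability of the departing carbon monoxide would make this loss easy. It expected the aryl ring on C3 to conjugate with the forming double bond and to ease the barrier a little. The forecaster argued that relief of the bridged ring and the formation of a conjugated diene would make the electronic reaction energy negative. It thought that the loss of two sigma bonds for one pi bond would keep that gain moderate.

A convention comes first: unless something else is named, an energy here is an electronic energy at ωB97M-V/def2-TZVP on geometries from B3LYP-D3(BJ)/def2-SVP in the gas phase, and a barrier is counted from the reactant at its lowest located minimum. In the calculation, the climb to the saddle point is a 39.1 kcal/mol barrier in electronic energy above the reactant at its lowest located minimum at ωB97M-V/def2-TZVP//B3LYP-D3(BJ)/def2-SVP in the gas phase. The blind forecast of 29.0 kcal/mol for the barrier in electronic energy above the reactant at its lowest located minimum at ωB97M-V/def2-TZVP//B3LYP-D3(BJ)/def2-SVP in the gas phase was 10.1 kcal/mol too low.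

The other kinds of energy stand beside this one. Including zero-point energy yields a 36.5 kcal/mol barrier in electronic energy with zero-point energy above the reactant at its lowest located minimum at ωB97M-V/def2-TZVP//B3LYP-D3(BJ)/def2-SVP in the gas phase. For enthalpy the calculation has a 36.9 kcal/mol barrier in enthalpy above the reactant at its lowest located minimum at ωB97M-V/def2-TZVP//B3LYP-D3(BJ)/def2-SVP in the gas phase. Harmonic free energy gives a 35.8 kcal/mol barrier in free energy (harmonic, 1 atm) above the reactant at its lowest located minimum at ωB97M-V/def2-TZVP//B3LYP-D3(BJ)/def2-SVP in the gas phase, and on the molar standard state a 35.8 kcal/mol barrier in free energy (harmonic, 1 M) above the reactant at its lowest located minimum at ωB97M-V/def2-TZVP//B3LYP-D3(BJ)/def2-SVP in the gas phase.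

The treatment of low modes after Grimme gives each vibration an entropy between that of a harmonic oscillator and that of a free rotor, closer to the rotor the softer the vibration, while zero-point energy and enthalpy stay harmonic. With that treatment the step faces a 36.0 kcal/mol barrier in free energy (low modes after Grimme, 1 atm) above the reactant at its lowest located minimum at ωB97M-V/def2-TZVP//B3LYP-D3(BJ)/def2-SVP in the gas phase, and on the molar standard state a 36.0 kcal/mol barrier in free energy (low modes after Grimme, 1 M) above the reactant at its lowest located minimum at ωB97M-V/def2-TZVP//B3LYP-D3(BJ)/def2-SVP in the gas phase.

What remains is where the step leads. The path closes on a 7.1 kcal/mol reaction energy in electronic energy between the minima at the two ends of the path at ωB97M-V/def2-TZVP//B3LYP-D3(BJ)/def2-SVP in the gas phase. The same path has a 9.5 kcal/mol reaction energy in electronic energy between the minima at the two ends of the path at B3LYP-D3(BJ)/def2-SVP in the gas phase. The step has a 9.7 kcal/mol reaction energy in electronic energy between the separate, relaxed molecules of the two sides at ωB97M-V/def2-TZVP//B3LYP-D3(BJ)/def2-SVP in the gas phase. The blind forecast of -13.0 kcal/mol for the reaction energy in electronic energy between the separate, relaxed molecules of the two sides at ωB97M-V/def2-TZVP//B3LYP-D3(BJ)/def2-SVP in the gas phase was 22.7 kcal/mol too low.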